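`C[N+:2]([B-:9](F)(F)[CH2:3][C:1](c1ccccc1Cl)=[CH2:8])=[CH2:6]>>C[N:2]([B:9](F)F)[CH2:6][CH2:8][C:1](c1ccccc1Cl)=[CH2:3]`

`C[N+:2]([B-:9](F)(F)[CH2:3][C:1](c1ccco1)=[CH2:8])=[CH2:6]>>C[N:2]([B:9](F)F)[CH2:6][CH2:8][C:1](c1ccco1)=[CH2:3]`

The pair shown is made of two reactions of a single class: each time, from left to right as drawn, a transfer of the allyl group from boron to the imine carbon within the adduct of an allylborane with an imine, over a ring of six, giving an aminoborane.

The single change between the two structures is the group on C1: a 2-chlorophenyl group in the 2-chlorophenyl member, a 2-furyl group in the 2-furyl member. The 2-chlorophenyl group is a six-membered carbon ring with chlorine on the ring carbon next to the one bonded to C1. The 2-furyl group is a five-membered ring with oxygen in that neighbouring position. On the left-hand side of each reaction stands an open-chain adduct. Its methylene carbon C3 links B9 to C1, and C1 carries a double bond to the terminal methylene carbon C8. N2, bonded to B9 and to a methyl group, carries a double bond to the methylene carbon C6. N2 bears a formal positive charge and B9, which also holds two fluorines, a formal negative charge. On the right-hand side stands the aminoborane, which bears no formal charges. In both members the right-hand side has the new bond C8-C6, and C3-B9 is lost. C1-C3 rises to a double bond, while C8-C1 and N2-C6 each drop to a single bond. On each side the changed group sits directly on C1, an atom whose bonds differ between the two sides. C3 and C8 are the neighbours of C1, and B9, N2 and C6 stand further off.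

Either member's reaction energy is a difference between the reactant and the product, each at its lowest located minimum: right-hand side less left-hand side; only the level changes; the reaction energies stay electronic and in the gas phase; a difference of 1.0 kcal/mol or less is too close to call; above that, the lower reaction energy is the more negative or less positive one; reactants and products keep the structures optimised at B3LYP-D3(BJ)/def2-SVP, at whichever level their energy is computed.

The 2-chlorophenyl member's reaction energy at B3LYP-D3(BJ)/def2-SVP amounts to -24.7 kcal/mol, the 2-furyl member's to -23.4 kcal/mol; the 2-chlorophenyl member's reaction energy is the lower of the two, by 1.3 kcal/mol.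

At ωB97M-V/def2-TZVP the 2-chlorophenyl member shows a reaction energy of -24.5 kcal/mol, the 2-furyl member one of -24.0 kcal/mol: too close to call, the difference being 0.5 kcal/mol.

Run the 2-furyl member's reaction forwards and the 2-chlorophenyl member's backwards, on paper: the energy of that exchange is the 2-furyl member's reaction energy less the 2-chlorophenyl member's.

As the level changes, the 2-chlorophenyl member's reaction energy shifts by +0.2 kcal/mol, the 2-furyl member's by -0.6 kcal/mol; the difference between the two changes by 0.8 kcal/mol, from +1.3 kcal/mol to +0.5 kcal/mol.

The count for this class covers 182 pairs built from 134 reactions: a reaction energy shifts by 0.6 kcal/mol in the median, a difference by 0.6 kcal/mol (sizes only); eight in ten differences change by 1.0 kcal/mol at most; for the 102 pairs that can be ranked at B3LYP-D3(BJ)/def2-SVP, the ranking at ωB97M-V/def2-TZVP is the same in 89, reversed in none and too close to call in 13; this pair was itself counted for the class.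

If a further pair from the class is to be judged, the difference at B3LYP-D3(BJ)/def2-SVP is kept as the estimate at ωB97M-V/def2-TZVP, with 1.0 kcal/mol either way covering eight cases out of ten; of the 102 ranked pairs the ranking survives in 89; in this class one reaction energy alone shifts no more than a difference changes: 0.6 kcal/mol against 0.6 kcal/mol in the median; agreement between the two settings is counted; the accuracy of either level is a separate matter.

Held against that rule, this pair's difference changes by 0.8 kcal/mol, within the rule's 1.0 kcal/mol; and a ranking is possible at B3LYP-D3(BJ)/def2-SVP (the 2-chlorophenyl member lower) but not at ωB97M-V/def2-TZVP.

How often such an estimate holds was counted on some computed cases of the class; for further cases it may hold less often.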